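Question: for the ring-forming addition of `CC#[N+][O-]` to `O=C/C=C/C(F)(F)F`, how high is the barrier, and by what does that answer depend on how it is quoted?

Start with the groups on the reacting atoms, as drawn in `C[C:3]#[N+:9][O-:1].O=C/[CH:2]=[CH:4]/C(F)(F)F>>C[C:3]1=[N:9][O:1][C@H:4](C(F)(F)F)[C@H:2]1C=O`. C3 carries a methyl group and is tied to N9, which bears a formal positive charge. O1 sits at the end of that chain and bears the formal negative charge. In the other molecule, C2 carries the aldehyde group and C4 carries the trifluoromethyl group. C3-C2 forms and O1-C4 forms in the same step, so a ring closes. The product `C[C:3]1=[N:9][O:1][C@H:4](C(F)(F)F)[C@H:2]1C=O` holds a ring of five atoms in which C3 and N9 are joined by a double bond. The reacting atoms form a ring of five atoms at the saddle point, where the aldehyde carbonyl group is s-trans to the reacting C2-C4 double bond.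

What would one expect from the structures alone? The forecaster reasoned, probably mistakenly, that both groups on the alkene would help the attack by the carbon end of the other partner (such electron-withdrawing groups favour attack by the nucleophilic end, which in a nitrile oxide is the oxygen). It thought that additions of this kind should have moderate barriers. The forecaster judged the given pairing of the ends to be the less suitable electronic match (probably also a mistake, as this pairing joins the nucleophilic O1 to C4, the electrophilic carbon beta to the aldehyde group), so it expected the barrier to be pushed up somewhat. For the reaction energy, the forecaster argued that trading two pi bonds for two sigma bonds should release much energy, and it expected ring formation and the lost conjugation with the aldehyde group to take a part of that back.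

Now the energies need a convention: unless something else is named, an energy here is an electronic energy at ωB97M-V/def2-TZVP on geometries from B3LYP-D3(BJ)/def2-SVP in the gas phase, and a barrier is counted from the separated molecules. For this saddle point the calculation finds a barrier in electronic energy above the separated molecules at ωB97M-V/def2-TZVP//B3LYP-D3(BJ)/def2-SVP in the gas phase that comes to 7.7 kcal/mol. Against that value, the blind forecast of 12.0 kcal/mol for the barrier in electronic energy above the separated molecules at ωB97M-V/def2-TZVP//B3LYP-D3(BJ)/def2-SVP in the gas phase was 4.3 kcal/mol too high. The product side comes out with a reaction energy in electronic energy between the separate, relaxed molecules of the two sides at ωB97M-V/def2-TZVP//B3LYP-D3(BJ)/def2-SVP in the gas phase that comes to -46.9 kcal/mol. The blind forecast of -40.0 kcal/mol for the reaction energy in electronic energy between the separate, relaxed molecules of the two sides at ωB97M-V/def2-TZVP//B3LYP-D3(BJ)/def2-SVP in the gas phase was 6.9 kcal/mol too high.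

The same geometries can be evaluated with other methods. Set side by side, the barrier in electronic energy above the separated molecules in the gas phase, always with the saddle point and the minima on both sides as optimised at B3LYP-D3(BJ)/def2-SVP, comes to 3.6 kcal/mol at B3LYP-D3(BJ)/def2-SVP, 10.4 kcal/mol at M06-2X/def2-TZVP, 7.2 kcal/mol at ωB97X-D/def2-SVP, 11.0 kcal/mol at ωB97X-D/def2-TZVP and 7.7 kcal/mol at ωB97M-V/def2-TZVP. Each can also be quoted as a shift against the method of the geometry. To begin with, going from B3LYP-D3(BJ)/def2-SVP to ωB97X-D/def2-SVP//B3LYP-D3(BJ)/def2-SVP, in electronic energy in the gas phase, raises the barrier, counted from the separated molecules, by 3.5 kcal/mol. Next, going from B3LYP-D3(BJ)/def2-SVP to M06-2X/def2-TZVP//B3LYP-D3(BJ)/def2-SVP, in electronic energy in the gas phase, raises the barrier, counted from the separated molecules, by 6.7 kcal/mol. Likewise, going from B3LYP-D3(BJ)/def2-SVP to ωB97X-D/def2-TZVP//B3LYP-D3(BJ)/def2-SVP, in electronic energy in the gas phase, raises the barrier, counted from the separated molecules, by 7.4 kcal/mol.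

The medium comes last. For toluene, going from the gas phase to a conductor-like polarizable continuum model of toluene at B3LYP-D3(BJ)/def2-SVP, in electronic energy, raises the barrier, counted from the separated molecules, by 1.4 kcal/mol, and going from the gas phase to the SMD (solvation model based on density) continuum model of toluene at B3LYP-D3(BJ)/def2-SVP, in electronic energy, raises the barrier, counted from the separated molecules, by 2.3 kcal/mol. For acetonitrile, going from the gas phase to a conductor-like polarizable continuum model of acetonitrile at B3LYP-D3(BJ)/def2-SVP, in electronic energy, raises the barrier, counted from the separated molecules, by 2.7 kcal/mol, and going from the gas phase to the SMD (solvation model based on density) continuum model of acetonitrile at B3LYP-D3(BJ)/def2-SVP, in electronic energy, raises the barrier, counted from the separated molecules, by 2.6 kcal/mol.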